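Given the drawn reaction `c1(COc2c(-c3ccccc3)c3c(cccc3)n(c2=O)C[C:1]#[CH:8])ccc(C(NO)=O)cc1.C1C(CCCC1)[N:3]=[N+:9]=[N-:2]>>c1cc(ccc1COc1c(=O)n(C[c:1]2[n:3](C3CCCCC3)[n:9][n:2][cH:8]2)c2ccccc2c1-c1ccccc1)C(=O)NO`, how high is the barrier of this step, and how long are the two forming bonds at its transition state?

In the substrate, a methylene group on the ring nitrogen carries the alkyne, with C1 as the internal carbon and C8 as the terminal carbon that bears hydrogen. In the cyclohexyl azide, N3 bears the cyclohexyl ring, N9 is the central nitrogen and N2 is the terminal nitrogen. The remainder of the substrate, including the phenyl group and the benzyl ether arm, is drawn the same on both sides. Read left to right, the step is a cycloaddition of an azide to a terminal alkyne that gives the 1,5-triazole. C8-N2 and C1-N3 form. The product carries a new five-membered ring, and that ring bears the cyclohexyl group and the methylene bridge on neighbouring atoms.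

The forecaster was shown the structures, the changing bonds, the method and the questions, but no number. The forecaster reasoned that the methylene group would insulate the alkyne from the ring amide. It expected only a slight inductive pull from the nitrogen and no conjugative lowering of the barrier. It thought that bending the azide and the alkyne away from linearity would be the main cost. The forecaster expected some further cost from placing the secondary cyclohexyl group next to the substituted alkyne carbon. For the geometry, the forecaster pictured both forming bonds as long. It reasoned that the terminal azide nitrogen would be the more accessible end. It expected C8-N2, which meets the unsubstituted carbon, to be the more advanced bond. It expected C1-N3 to be the longer bond, since the cyclohexyl group should hold that contact apart.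

Now the calculation. Both geometries and energies were produced by OrbMol v2, which is a neural network potential. The potential was fitted to ωB97M-V with def2-TZVPD. A small network taught on related steps at the potential's target DFT level corrected geometries and energies alike. Barriers are counted from the complex of the two partners, as gas-phase electronic energy. The step has a 24.1 kcal/mol barrier. The blind guess of 23.0 kcal/mol for the barrier turned out 1.1 kcal/mol too low. For the whole step, the calculation returns a reaction energy that comes to -69.0 kcal/mol between the minima at either end. One conformer and arrangement of the partners was followed, and a lower one may exist.

Next come the bonds themselves. Bond orders (Wiberg) and charges were computed with GFN2-xTB. The two forming bonds show C8-N2 with a bond order of 0.29 in the transition state and C1-N3 with a bond order of 0.26. The bonds of the alkyne and the azide appear as C8-C1 with a bond order of 2.58, N3-N9 with a bond order of 1.48 and N9-N2 with a bond order of 2.07.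

The product ring holds C8-N2 measuring 1.36 Å at the end of the path and C1-N3 measuring 1.35 Å at the path's product end. The saddle-point geometry has C8-N2 at 2.12 Å in the transition structure. The forecast of 2.03 Å for C8-N2 lay 0.09 Å too short. The other forming bond shows C1-N3 at 2.13 Å in the transition state. The forecast of 2.27 Å for C1-N3 was 0.14 Å too long.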